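Start with what is drawn. The reactant `N#[C:4][NH:2][CH:7]=[O:1]` is a short chain: a formyl group, made of C7 with its hydrogen and the carbonyl oxygen O1, sits on the nitrogen N2. That nitrogen carries one hydrogen and a cyano group, whose carbon is C4. In the product `[H]/[N:2]=[CH:7]/[O:1][C:4]#N` the cyano group stands on oxygen. So C4-O1 forms and N2-C4 breaks. In the drawing, N2-C7 rises to a double bond and C7-O1 drops to a single bond. The hydrogen stays on N2 throughout. The atoms C4, N2, C7 and O1 make up a ring of four atoms at the transition state.

What would one say about this with only the drawings at hand? The forecaster reasoned that the cyano carbon could not bond well to both ends of the chain at once. It thought that the lone pairs on N2 and O1 had to be rearranged into a new double bond during the same move, so the shift should be costly. The forecaster argued that the cyano group would help somewhat, because it should leave nitrogen readily and its carbon should accept the oxygen. The forecaster judged the amide side to be the more stable one, so the saddle point was expected to come late. The forecaster expected the cyano group to detach easily, so that N2-C4 would change before C4-O1. It pictured a single sweep, and it expected no intermediate along the way.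

Now to the computed path, followed from the reactant end. Two conventions are needed for it. On energies, unless something else is named, an energy here is an electronic energy at B3LYP-D3(BJ)/def2-SVP in the gas phase, and a barrier is counted from the minimum at the reactant end of the path. On bonding, by bond order is meant the Wiberg bond order in the IAO basis, by charge the IAO charge.

The thing to look at near the start is where the cyano carbon stands between its old partner and its new one. 5% into the stretch of the path in which the bonds change, the electronic energy at B3LYP-D3(BJ)/def2-SVP in the gas phase stands at 23.7 kcal/mol above the minimum at the reactant end of the path; C4-O1 is 2.06 Å long (bond order 0.08), N2-C4 is 1.38 Å long (1.07).

Next, look at the same two contacts in the middle of the stretch, where C4 sits between nitrogen and oxygen. 50% into that stretch the energy stands at 59.7 kcal/mol; C4-O1 is 1.58 Å long (bond order 0.64), N2-C4 is 1.65 Å long (0.67).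

How high is the top of the path? The climb comes out as a barrier of 60.2 kcal/mol in electronic energy above the minimum at the reactant end of the path at B3LYP-D3(BJ)/def2-SVP in the gas phase. A second energy on the same geometries gives a barrier of 57.8 kcal/mol in electronic energy above the minimum at the reactant end of the path at ωB97M-V/def2-TZVP//B3LYP-D3(BJ)/def2-SVP in the gas phase. For the height, the blind forecast of 42.0 kcal/mol for the barrier in electronic energy above the minimum at the reactant end of the path at B3LYP-D3(BJ)/def2-SVP in the gas phase was 18.2 kcal/mol too low.

Where does the saddle point lie along the bond changes? In the calculation the transition state comes at 54% of the stretch of the path in which the bonds change. The blind forecast that the transition state would be late does not hold: judged by how far the bond changes have come, the transition state is central.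

What about the sequence of the two bonds to the cyano carbon? C4-O1 is half changed at 45% of the stretch of the path in which the bonds change, and N2-C4 is half changed at 55% of that stretch. Turning to the sequence: the blind forecast that N2-C4 would change before C4-O1 along the path has the numbers leaning against it: they put C4-O1 ahead, though not by enough on every measure for a firm call.

One question is left, and it concerns the form of the path as a whole, from the amide to the product. The forecast that the path would run in one stage holds: the path runs in one stage.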